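Seeing `[CH3:9][OH:4].COC(=O)C[N:5]=[CH2:1]>>[CH2:9]=[O:4].COC(=O)C[NH:5][CH3:1]`, the forecaster pictured one cyclic transition state that carries H9 as a hydride from C9 to C1 and H4 as a proton from O4 to N5. As drawn, from left to right, this step is an uncatalysed transfer of two hydrogens from an alcohol to an imine. Partner A is `[CH3:9][OH:4]`, which bears H9, O4, H4 and C9, and partner B is `[CH2:1]=[N:5]CC(=O)OC`, which bears C1 and N5. Read off the drawing, H9-C9 and O4-H4 break, and H9-C1 and H4-N5 form. C9-O4 rises to a double bond, and C1-N5 drops to a single bond. The ester group stands on the carbon bonded to N5.

The forecaster reasoned that two neutral closed-shell partners would have to react here with no metal or acid to polarise the acceptor. The forecaster argued that the hydride would have to leave a weakly activated carbon. The forecaster thought that both hydrogens would have to travel through a partly charge-separated ring. The ester group was expected to make C1 a somewhat better hydride acceptor and N5 a poorer proton acceptor, and the forecaster judged that these two effects would largely cancel. From these considerations the forecaster inferred a figure for the barrier.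

For the geometry, H9 was expected to stand roughly midway between C9 and C1. The forecaster reasoned that the forming bond to C1 should be slightly longer than the breaking bond to C9, since the proton transfer to N5 should run somewhat ahead and leave C1 partly pyramidalised. The forecaster concluded that the transition state should be central.

Now to the calculation. Energies are given in electronic energy at ωB97M-V/def2-TZVP//B3LYP-D3(BJ)/def2-SVP in the gas phase, unless something else is named, and a barrier is counted from the separated molecules. Across the whole step it finds a -6.3 kcal/mol reaction energy in electronic energy between the separate, relaxed molecules of the two sides at ωB97M-V/def2-TZVP//B3LYP-D3(BJ)/def2-SVP in the gas phase. The climb to the saddle point is the next question. With the saddle point and the minima on both sides kept as optimised at B3LYP-D3(BJ)/def2-SVP, the barrier in electronic energy above the separated molecules in the gas phase comes to 15.2 kcal/mol at B3LYP-D3(BJ)/def2-SVP, 18.1 kcal/mol at B3LYP-D3(BJ)/6-31G(d), 26.8 kcal/mol at M06-2X/6-311+G(d,p), 20.2 kcal/mol at ωB97X-D/def2-SVP and 27.5 kcal/mol at ωB97M-V/def2-TZVP. The blind forecast of 33.0 kcal/mol for the barrier in electronic energy above the separated molecules at ωB97M-V/def2-TZVP//B3LYP-D3(BJ)/def2-SVP in the gas phase lies 5.5 kcal/mol over the calculated value.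

Between the frontier orbitals of the two partners, the gap from the HOMO of partner A to the LUMO of partner B at B3LYP-D3(BJ)/def2-SVP, 6.7 eV, is smaller than the gap from the HOMO of partner B to the LUMO of partner A at B3LYP-D3(BJ)/def2-SVP, 8.5 eV.

The geometry of the migrating hydrogen H9 comes next. The bond it leaves starts from H9-C9 at 1.11 Å at the reactant end of the path. The optimised saddle point has H9-C9 at 1.27 Å at the transition state. The forecast of 1.32 Å for H9-C9 is 0.05 Å longer than the calculated value and counts as a hit. The new bond to H9 ends as H9-C1 at 1.11 Å at the product end of the path. At the saddle point the structure shows H9-C1 at 1.52 Å at the transition state. The forecast of 1.38 Å for H9-C1 is 0.14 Å shorter than the calculated value. The other moving hydrogen, H4, stands between O4 and N5, with O4-H4 at 1.34 Å and H4-N5 at 1.16 Å.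

There remains the look of the transition state as a whole. By bond order is meant the Wiberg bond order in the IAO basis, by charge the IAO charge, at B3LYP-D3(BJ)/def2-SVP. In those terms, the bond order of H4-N5 at the transition state, 0.58, is larger than that of H9-C1, 0.34, and the bond order of H9-C9 at the transition state, 0.60, is larger than that of O4-H4, 0.31. For the carbon-bound hydrogen, H9-C9 stands at 37% of its change in bond order at the transition state, and H9-C1 stands at 36% of its change in bond order. For the hydrogen moving between the heteroatoms, O4-H4 stands at 62% of its change in bond order, and H4-N5 stands at 61% of its change in bond order. The path has a single stage. The four forming and breaking bonds have made 49% of their change in bond order on average at the transition state, and the structure has a synchronicity of 0.83 at the transition state. The blind forecast that the transition state would be central holds: the transition state is central.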